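Bonds to make and break, read from `c1ccc([N+:8](=[NH:3])[NH-:2])cc1.[CH:5]#[CH:1]>>c1ccc([N:8]2[NH:3][CH:5]=[CH:1][NH:2]2)cc1`: N3-C5 and N2-C1 are new on the right, and as drawn the list of bonds to break is empty. As drawn, from left to right, this step is a 1,3-dipolar cycloaddition of an azimine to an alkyne. Left side, the azimine `[NH:3]=[N+:8]([NH-:2])c1ccccc1`: a chain of three nitrogens, N3, N8 and N2, with N8 in the middle. N8 carries the phenyl ring and the formal plus charge. N3 is double-bonded to N8 and has one hydrogen. N2 is single-bonded to N8, also has one hydrogen, and carries the formal minus charge. Its partner is the alkyne `[CH:5]#[CH:1]`, just C5 and C1 joined by a triple bond, with one hydrogen on each carbon and no substituent at either end. Right side, a single molecule, `[CH:1]1=[CH:5][NH:3][N:8](c2ccccc2)[NH:2]1`: a ring of five atoms, running N8, N3, C5, C1, N2 and back to N8, with the phenyl ring on N8. Note for later: N3-N8 drops to a single bond. C5-C1 is drawn as a double bond on this side, and it is the one double bond of the new ring. Both formal charges of the azimine are gone from the drawing, and the product is neutral at every atom. One set of geometries, optimised at B3LYP-D3(BJ)/def2-SVP, serves both levels; electronic energies in the gas phase are used throughout; by reaction energy is meant the difference between the separate, relaxed molecules of the two sides. At B3LYP-D3(BJ)/def2-SVP this step's reaction energy is -55.0 kcal/mol; at B3LYP-D3(BJ)/def2-TZVP it is -47.0 kcal/mol; that is a shift of +8.0 kcal/mol. Within the class, over 413 counted steps, the same change of level shifts the reaction energy by +9.5 kcal/mol in the median, by +7.8 kcal/mol to +11.4 kcal/mol in eight of ten; among those counted, this step lies inside that span. As to a further step of the class, the class's rule gives its reaction energy at B3LYP-D3(BJ)/def2-TZVP as the one at B3LYP-D3(BJ)/def2-SVP plus 9.5 kcal/mol, give or take 1.9 kcal/mol (how far the span above reaches from its median); the margin is on the shift between the two levels alone, not on how accurate either level is. Worked on this step, -55.0 kcal/mol plus 9.5 kcal/mol makes -45.5 kcal/mol; at B3LYP-D3(BJ)/def2-TZVP the calculation gives -47.0 kcal/mol, 1.5 kcal/mol away, inside the margin.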